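Which molecules meet in the step `Br[C:5]#[N+:7][O-:9].Cc1cccc(/[CH:3]=[N:8]/C)c1>>Cc1cccc([C@@H:3]2[O:9][N:7]=[C:5](Br)[N:8]2C)c1`, and which bonds form or are lost between its two sides?

On the left, `[O-:9][N+:7]#[C:5]Br` carries a bromine atom on C5, a triple bond from C5 to N7, a formal positive charge on N7 and a formal negative charge on O9. Its partner, `C/[N:8]=[CH:3]/c1cccc(C)c1`, is an imine with a double bond between C3 and N8; a methyl group sits on N8, and C3 bears one hydrogen and a phenyl ring with a methyl group at the meta position. On the right stands one molecule, `Cc1cccc([C@@H:3]2[O:9][N:7]=[C:5](Br)[N:8]2C)c1`, a five-membered ring that runs through C3, O9, N7, C5 and N8.

The step drawn here, read from left to right, is a 1,3-dipolar cycloaddition of a nitrile oxide to an imine.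

Two bonds form: C5-N8 joins the carbon of the nitrile oxide to the imine nitrogen, and O9-C3 joins the oxygen of the nitrile oxide to the imine carbon. The bond C5-N7 drops to a double bond. The bond N8-C3 drops to a single bond. No pair of bonded atoms comes apart. The formal charges on N7 and O9 are gone from the drawing of the product. C3 is a stereocentre on the right, drawn with one configuration.

A reaction energy here is the product side's energy less the reactant side's, taken between the separate, relaxed molecules of the two sides; geometries, harmonic frequencies and energies are all computed at B3LYP-D3(BJ)/def2-SVP in the gas phase; in this class two molecules become one; each species counts as an ideal gas at 1 atm, 298.15 K. This step has an electronic reaction energy of -43.2 kcal/mol; in free energy it stands at -27.6 kcal/mol: a correction of +15.6 kcal/mol. The entropy term alone comes to +13.5 kcal/mol: the product is one molecule where two moved and turned freely, and that motion is now vibration; the remaining +2.1 kcal/mol of the correction comes from zero-point energy and thermal enthalpy. Leaving the class aside and counting all 22,021 computed steps in which two molecules become one, none larger than 28 non-hydrogen atoms, the corrections centre on a median of +18.1 kcal/mol, with four in five between +16.1 kcal/mol and +19.7 kcal/mol; so a step of no known class is estimated by its electronic reaction energy plus 18.1 kcal/mol, with 2.0 kcal/mol as the margin. That margin comes from the classes counted, most of them cycloadditions, and does not hold for every class: many steps that join two molecules add only about 15 kcal/mol. The 74 steps counted for this class have their median correction at +17.5 kcal/mol, and four in five of the corrections lie between +16.3 kcal/mol and +18.8 kcal/mol; this step's own correction lies under that range. On a further step of the class the estimate of the reaction energy in free energy is its electronic reaction energy plus 17.5 kcal/mol, give or take 1.3 kcal/mol (how far that range reaches from its median); the two margins come from how far the corrections scatter; the error of the level itself is in neither. Here the rule by the count of molecules yields -25.1 kcal/mol and the calculation -27.6 kcal/mol: a gap of 2.5 kcal/mol, outside that rule's margin of 2.0 kcal/mol. With the class's median instead, -43.2 kcal/mol plus 17.5 kcal/mol makes -25.7 kcal/mol, 1.9 kcal/mol away from the computed -27.6 kcal/mol, outside the class's margin of 1.3 kcal/mol; of the two the class's rule lands nearer.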